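`C=[C:8]1[O:6][C:5](=O)N[N:4]1C`

Three bonds have to be dealt with in this fragmentation, and a fourth changes its order. N4-C5 forms, C5-O6 breaks, N4-C8 breaks, and C8-O6 rises to a double bond. The starting material `C=[C:8]1[O:6][C:5](=O)N[N:4]1C` is a five-membered ring in which O6 links the carbonyl carbon C5 to C8, the carbon that carries the exocyclic methylene group, while N4 bears a methyl group and is attached to C8 and to the second nitrogen. Taking C8 and O6 out of that ring releases them as `C=[C:8]=[O:6]`; what remains closes to the three-membered ring of `C[N:4]1N[C:5]1=O`. At the saddle point the reacting atoms N4, C5, O6 and C8 form a ring of four atoms.

The saddle point and the minima on both sides of it were optimised at B3LYP-D3(BJ)/def2-SVP in the gas phase; every other level enters as a single point on those structures. What a review has to ask of such a case is limited. How high is the barrier, and how does the number differ when these structures are evaluated at another level? The convention comes before any value: unless something else is named, an energy here is an electronic energy at B3LYP-D3(BJ)/def2-SVP in the gas phase, and a barrier is counted from the minimum at the reactant end of the path.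

The shifts are taken in turn, beginning with the level that keeps the basis set of the geometry. In the calculation, going from B3LYP-D3(BJ)/def2-SVP to B3LYP/def2-SVP//B3LYP-D3(BJ)/def2-SVP, in electronic energy in the gas phase, moves the barrier, counted from the minimum at the reactant end of the path, by 0.8 kcal/mol, which counts as about the same. For the next level, going from B3LYP-D3(BJ)/def2-SVP to M06-2X/def2-TZVP//B3LYP-D3(BJ)/def2-SVP, in electronic energy in the gas phase, raises the barrier, counted from the minimum at the reactant end of the path, by 1.2 kcal/mol. For the remaining level, going from B3LYP-D3(BJ)/def2-SVP to ωB97M-V/def2-TZVP//B3LYP-D3(BJ)/def2-SVP, in electronic energy in the gas phase, moves the barrier, counted from the minimum at the reactant end of the path, by 0.2 kcal/mol, which counts as about the same.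

The barriers themselves stand in the same order. At the geometry's own level the computed value is a 67.1 kcal/mol barrier in electronic energy above the minimum at the reactant end of the path at B3LYP-D3(BJ)/def2-SVP in the gas phase. The single point that comes next yields a 67.9 kcal/mol barrier in electronic energy above the minimum at the reactant end of the path at B3LYP/def2-SVP//B3LYP-D3(BJ)/def2-SVP in the gas phase. The third entry is a 68.3 kcal/mol barrier in electronic energy above the minimum at the reactant end of the path at M06-2X/def2-TZVP//B3LYP-D3(BJ)/def2-SVP in the gas phase. The series closes with a 67.3 kcal/mol barrier in electronic energy above the minimum at the reactant end of the path at ωB97M-V/def2-TZVP//B3LYP-D3(BJ)/def2-SVP in the gas phase.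

What does the fragmentation cost between the two minima? For the geometry's own level the calculation finds a reaction energy of 50.7 kcal/mol in electronic energy between the minima at the two ends of the path at B3LYP-D3(BJ)/def2-SVP in the gas phase. Beside it stands a reaction energy of 49.2 kcal/mol in electronic energy between the minima at the two ends of the path at B3LYP/def2-SVP//B3LYP-D3(BJ)/def2-SVP in the gas phase. Then comes a reaction energy of 49.3 kcal/mol in electronic energy between the minima at the two ends of the path at M06-2X/def2-TZVP//B3LYP-D3(BJ)/def2-SVP in the gas phase. The final value is a reaction energy of 49.1 kcal/mol in electronic energy between the minima at the two ends of the path at ωB97M-V/def2-TZVP//B3LYP-D3(BJ)/def2-SVP in the gas phase.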